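What happens to this amine oxide, and what does it cost?

Start with the drawing, `C[N+:7](C)([O-:5])[CH2:2]/[CH:4]=[CH:6]/c1cccnc1>>C[N:7](C)[O:5][C@H:6](c1cccnc1)[CH:4]=[CH2:2]`. N7 bears the positive formal charge and carries two methyl groups, the negatively charged oxygen O5 and the methylene carbon C2. C2 is joined to C4, C4 is double-bonded to C6, and C6 carries the pyridine ring. On the right-hand side, O5 stands on C6, and N7 keeps O5 and its two methyl groups with no formal charge left.

Comparing the two sides, C6-O5 forms and C2-N7 breaks. C4-C2 rises to a double bond, and C6-C4 drops to a single bond.

The step drawn here, read from left to right, is a [2,3]-Meisenheimer rearrangement of an allylic amine oxide.

From these structures, one would expect the pyridine ring on C6 to matter. The forecaster reasoned that the loss of the positive charge on nitrogen and the new carbon-oxygen bond would drive the step forward. Positive character developing at C6 should spread into the ring as C2-N7 stretches. The forecaster reasoned that this would let the breaking bond run ahead. The forecaster thought that the small anionic oxygen could stay distant from C6 and still engage the allyl unit. The forecaster expected C2-N7 to be further along at the transition state, with C6-O5 the longer of the two distances there.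

Now look at the saddle point itself. The optimised structure has 2.20 Å for C6-O5 and 2.23 Å for C2-N7 at the transition state. For scale, the ends of the path offer a C2-N7 distance of 1.55 Å at the reactant end of the path and a C6-O5 distance of 1.42 Å at the product end of the path.

The blind forecast of 2.25 Å for C6-O5 at the transition state turned out 0.05 Å too long, which counts as a hit. The forecast of 2.15 Å for C2-N7 turned out 0.08 Å too short, which counts as a hit.

Distances need a companion measure, and here the charges are IAO charges and the bond orders are of Wiberg's kind, in the IAO basis, at B3LYP-D3(BJ)/def2-SVP. The saddle point carries a C6-O5 bond order of 0.28 at the transition state and a C2-N7 bond order of 0.30. Within the allyl unit, the same structure has a C4-C2 bond order of 1.49 and a C6-C4 bond order of 1.44.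

How far has each reacting bond come? In the calculation, C6-O5 has made 28% of its change in bond order, and C2-N7 has made 65% of its change in bond order. The blind forecast that C2-N7 would be further along than C6-O5 at the transition state holds: at the transition state, C6-O5 is less advanced than C2-N7.

Where, then, does the saddle point lie along the path? On average the two forming and breaking bonds stand at 47% of their change in bond order at the transition state, and the transition state is central.

That leaves the cost of the step. Unless something else is named, barriers are counted from the reactant at its lowest located minimum and given in electronic energy, in the gas phase, at ωB97M-V/def2-TZVP//B3LYP-D3(BJ)/def2-SVP. The calculation places the saddle point at a barrier of 20.3 kcal/mol at ωB97M-V/def2-TZVP//B3LYP-D3(BJ)/def2-SVP in the gas phase, in electronic energy, above the reactant at its lowest located minimum.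

The blind forecast of 21.0 kcal/mol for the barrier in electronic energy above the reactant at its lowest located minimum at ωB97M-V/def2-TZVP//B3LYP-D3(BJ)/def2-SVP in the gas phase turned out 0.7 kcal/mol too high, which counts as a hit.

At the far side of the step stands a -12.3 kcal/mol reaction energy at ωB97M-V/def2-TZVP//B3LYP-D3(BJ)/def2-SVP in the gas phase, in electronic energy, between the reactant and the product, each at its lowest located minimum.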